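`c1ccc(C[C@@H:6]2[CH:8]=[CH:7][CH2:3]2)cc1`

The question is which bonds change in this step, between which atoms, and what its barrier says for a next step of its class. A benzyl group sits on C6, the one ring atom with a substituent; C6 bears one hydrogen besides and is a stereocentre as drawn: `c1ccc(C[C@@H:6]2[CH:8]=[CH:7][CH2:3]2)cc1>>c1ccc(C/[CH:6]=[CH:8]\[CH:7]=[CH2:3])cc1`. As drawn, from left to right, this step is an electrocyclic ring opening of a cyclobutene.

The ring of the reactant has four carbon atoms, which run C6, C8, C7, C3 and back to C6. C8 and C7 share the double bond of the ring, and each bears one hydrogen. C3 is a methylene carbon with two hydrogens, and its single bond to C6 stands opposite that double bond. The benzyl group reaches its phenyl ring through one methylene carbon on C6. That phenyl ring stands outside the reacting atoms, and none of its bonds is on the list of those that change.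

One bond breaks: C6-C3 breaks, and the four-membered ring is lost. C6-C8 rises to a double bond. C7-C3 rises to a double bond. C8-C7 drops to a single bond. What is new is an open-chain diene with C3 as its methylene end, while C6 now bears the benzyl group and one hydrogen on a double-bond carbon and is a stereocentre no more. The new C6-C8 double bond is drawn cis, with the methylene carbon of the benzyl group and C7 on the same side.

Electronic energies in the gas phase, barriers from the reactant at its lowest located minimum; both levels on geometries from B3LYP-D3(BJ)/def2-SVP. This step's barrier is 41.0 kcal/mol at M06-2X/def2-TZVP and 41.2 kcal/mol at ωB97M-V/def2-TZVP: it moves by +0.2 kcal/mol. Of its class 208 steps are computed alike: for them that move has a median of +0.3 kcal/mol, and eight of ten lie between 0.0 kcal/mol and +0.9 kcal/mol: this step lies inside that span. Between M06-2X/def2-TZVP and ωB97M-V/def2-TZVP the class's median move is small, +0.3 kcal/mol: on a next step of this class computed alike it is the allowance that counts: 0.6 kcal/mol around the barrier at M06-2X/def2-TZVP with the median added, as in eight of ten or more of these steps. Tried on this step: 41.3 kcal/mol expected, 41.2 kcal/mol found at ωB97M-V/def2-TZVP: off by 0.1 kcal/mol, inside the allowance.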